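`C=[C:5](C[N:6]=[C:2](N)N)[NH2:7]`

C2-N7 and C5-N6 have to form, C5-N7 has to break, and C2-N6 drops to a single bond. All of this happens within one molecule: `C=[C:5](C[N:6]=[C:2](N)N)[NH2:7]>>C=[C:5]1C[N:6]1[C:2](N)(N)[NH2:7]`. What changes in this step is this: two carbon-nitrogen bonds form, a carbon-nitrogen bond breaks and a carbon-nitrogen double bond becomes a single bond; the class of this step holds steps that start from one molecule, taken from a public data set and computed anew, that share one pattern of such changes with it. For the class it counts which bonds change and which of them share an atom, nothing else in the molecule; no member has more than 10 non-hydrogen atoms.

The reactant is an open chain with no ring and no formal charge. At one end, C5 carries a terminal methylene through a double bond, the amino nitrogen N7 through a single bond, and a methylene carbon that links it to N6. At the other end is a guanidine: N6 is double-bonded to C2, and C2 also carries two amino groups. N6 has no hydrogen as drawn, while N7 has two. The amino nitrogen N7 passes from C5 to C2. At the saddle point the reacting atoms C2, N6, C5 and N7 form a ring of four atoms. The product is an aziridine, new in it a three-membered ring of C5, N6 and the methylene carbon between them, with the double bond to the terminal methylene outside the ring at C5. N6 now bears three carbons, and C2 bears four nitrogens: N6, N7 and the two amino groups.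

Measured from the minimum at the reactant end of the path, the two barriers share one level, B3LYP-D3(BJ)/def2-SVP in the gas phase, which also gave geometries and harmonic frequencies; in this class one molecule passes through the saddle point. No vibration is ever at rest; what all of them keep at absolute zero is the zero-point energy, and its change enters the barrier. A correction of -2.5 kcal/mol leads from this step's barrier of 95.7 kcal/mol in electronic energy to 93.2 kcal/mol with zero-point energy. Counted over 97 of the class's steps, the correction has a median of -1.9 kcal/mol; the middle four fifths reach from -3.4 kcal/mol to -1.0 kcal/mol; the step told here lies inside that range. For a further step of the class: its electronic barrier less 1.9 kcal/mol, margin 1.5 kcal/mol: enough in at least four of five counted steps. Checked on this step itself: 93.8 kcal/mol from the rule, 93.2 kcal/mol from the calculation, a distance of 0.6 kcal/mol, inside the margin.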